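I start where the forecaster started. The forecaster thought of a dipole closing across an alkene in a single concerted event. I keep that beside me and look at the drawing myself.

Two molecules are in front of me: partner A is `[CH:9]#[N+:6][O-:1]`, which bears O1, N6 and C9, and partner B is `C[C:5](C)=[CH:3]Cl`, which bears C3 and C5. The labelled reaction is `[CH:9]#[N+:6][O-:1].C[C:5](C)=[CH:3]Cl>>C[C:5]1(C)[CH:9]=[N:6][O:1][C@@H:3]1Cl`. C9-C5 forms. O1-C3 forms. The product is a ring of five atoms. C5 carries two methyl groups. C3 carries chlorine and one hydrogen.

Now the forecaster's reasoning on the lengths. The forecaster mistook the carbon end of the dipole for the better nucleophile, which in a nitrile oxide is the oxygen end, so it expected the carbon-carbon bond to be the more developed of the two. It thought that the two methyl groups on the attacked carbon would push that distance somewhat longer than in an unsubstituted case. It thought that the oxygen end, meeting a carbon with only chlorine and hydrogen, could tighten relatively more. Even so, the carbon-carbon contact should remain the shorter one, in the forecaster's view.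

Then its reasoning on the barrier. The forecaster judged the dipole to be small and reactive. It thought the methyl groups would enrich the alkene, while it thought the chlorine would pull mildly the other way. It expected an alkene with three substituents to react more slowly than a terminal one. It assumed that the complex of the two molecules would lie somewhat below the separated pair, and it guessed the barrier from there.

Then the look of the saddle point. The forecaster reasoned that both new bonds would still be long and that the alkene carbons would be only slightly pyramidalized, so it expected an early transition state.

That is the forecast. I move on to the calculation, geometry before anything else. The reacting atoms form a ring of five atoms at the saddle point. I ask about the carbon-carbon contact. The optimised structure has C9-C5 measuring 2.14 Å at the transition state. On that distance, the forecast of 2.22 Å for C9-C5 came out 0.08 Å too long, which counts as a hit. Next the oxygen end. There I find O1-C3 measuring 2.42 Å. The forecast of 2.40 Å for O1-C3 came out 0.02 Å too short, which counts as a hit.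

How far have the bonds come? I need a definition before I go on: by bond order is meant the Wiberg bond order in the IAO basis, by charge the IAO charge, at B3LYP-D3(BJ)/def2-SVP. For the carbon end, C9-C5 has made 34% of its change in bond order at the transition state. For the oxygen end, O1-C3 has made 21% of its change in bond order. I note also that on average the two forming bonds stand at 27% of their change in bond order. Where does that place the saddle point on the path? The blind forecast that the transition state would be early holds: the transition state is early.

Now the energies. I fix the convention: what follows is electronic energy with zero-point energy at ωB97M-V/def2-TZVP on geometries from B3LYP-D3(BJ)/def2-SVP in the gas phase wherever nothing else is named, with each barrier counted from the complex of the two partners. What does it cost to bend each molecule into shape? The decomposition says that the 20.3 kcal/mol of electronic energy to distort partner A, the 8.0 kcal/mol of electronic energy to distort partner B and the electronic interaction energy of -13.6 kcal/mol between them add up to the barrier of 14.7 kcal/mol in electronic energy above the separated molecules at B3LYP-D3(BJ)/def2-SVP in the gas phase. I set the two costs side by side: the electronic distortion energy of partner B at B3LYP-D3(BJ)/def2-SVP in the gas phase, 8.0 kcal/mol, is smaller than that of partner A, 20.3 kcal/mol. The far end of the path comes next, and the calculation finds a reaction energy in electronic energy with zero-point energy between the minima at the two ends of the path at ωB97M-V/def2-TZVP//B3LYP-D3(BJ)/def2-SVP in the gas phase that comes to -40.4 kcal/mol. One question is left, the height of the climb from the complex. The computed path shows a 23.8 kcal/mol barrier in electronic energy with zero-point energy above the complex of the two partners at ωB97M-V/def2-TZVP//B3LYP-D3(BJ)/def2-SVP in the gas phase. As to that height, the blind forecast of 13.5 kcal/mol for the barrier in electronic energy with zero-point energy above the complex of the two partners at ωB97M-V/def2-TZVP//B3LYP-D3(BJ)/def2-SVP in the gas phase came out 10.3 kcal/mol too low.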